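`COC(=O)C[N+:5](=[CH2:3])[O-:2].C[Se][CH:9]=[CH2:4]>>COC(=O)C[N:5]1[CH2:3][C@H:9]([Se]C)[CH2:4][O:2]1`

`COC(=O)C[N+:5](=[CH2:3])[O-:2].CO[CH:9]=[CH2:4]>>COC(=O)C[N:5]1[CH2:3][C@H:9](OC)[CH2:4][O:2]1`

As drawn, from left to right, either reaction is a 1,3-dipolar cycloaddition of a nitrone to an alkene.

Both reactions start from the same nitrone: the methylene carbon C3 is double-bonded to the positively charged nitrogen N5, which also carries the negatively charged oxygen O2 and a methylene linker to a methyl ester group. Each partner is a monosubstituted alkene, with the terminal methylene carbon C4 double-bonded to C9. The reacting atoms correspond in the two cases: C3 of the nitrone bonds to C9 of the alkene, and O2 bonds to C4. Two new bonds thus form in the same step, C3-C9 and O2-C4. C3-N5 drops to a single bond, and C9-C4 drops to a single bond. The one group that is changed stands directly on C9, an atom of the new bond C3-C9. The methylseleno member carries a methylseleno group there, attached through selenium; the methoxy member carries a methoxy group, attached through oxygen. Each product is a saturated five-membered ring of N5, C3, C9, C4 and O2, with N5 and O2 bonded to each other and free of formal charge. N5 retains the ester-bearing side chain, and C9 bears the changed group, with its configuration as drawn.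

The two barriers have the same kind of zero: the separated molecules; which barrier is the lower is said only for gaps over 1.0 kcal/mol; no structure is optimised anew for either level: the geometries are those of B3LYP-D3(BJ)/def2-SVP; electronic energy and the gas phase apply to every barrier here.

At B3LYP-D3(BJ)/def2-SVP the barrier is 5.5 kcal/mol for the methylseleno member and 10.1 kcal/mol for the methoxy member, a gap of 4.6 kcal/mol with the methylseleno member as the lower.

The methylseleno member's barrier stands at 10.4 kcal/mol and the methoxy member's at 15.6 kcal/mol at B3LYP-D3(BJ)/def2-TZVP; the gap is 5.2 kcal/mol, and the lower barrier is the methylseleno member's.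

Set against B3LYP-D3(BJ)/def2-SVP, B3LYP-D3(BJ)/def2-TZVP moves the methylseleno member's barrier by +4.9 kcal/mol and the methoxy member's by +5.5 kcal/mol; with its sign, as the methoxy member's barrier less the methylseleno member's, the gap reads +4.6 kcal/mol and then +5.2 kcal/mol: a move of 0.6 kcal/mol.

Over 436 counted pairs, made of 554 reactions of this class, a gap moves by 0.5 kcal/mol in the median where a barrier moves by 5.5 kcal/mol (sizes alone), and by 1.0 kcal/mol or less in eight pairs of ten; taken over the 321 pairs whose gap is called at B3LYP-D3(BJ)/def2-SVP: the same order at B3LYP-D3(BJ)/def2-TZVP in 289, the other order in 2, too close to call in 30; this pair is among those counted.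

With a further pair of the class in view, the gap at B3LYP-D3(BJ)/def2-SVP stands for the gap at B3LYP-D3(BJ)/def2-TZVP, give or take 1.0 kcal/mol in eight cases of ten; a barrier by itself moves by 5.5 kcal/mol in the median, at least twice as far as a gap (0.5 kcal/mol); what is counted is what the change of level does to a pair's gap, not the error of either level.

This pair's gap moves by 0.6 kcal/mol, within the allowance of 1.0 kcal/mol; the methylseleno member has the lower barrier at B3LYP-D3(BJ)/def2-SVP and at B3LYP-D3(BJ)/def2-TZVP alike: the order holds.

How often such an estimate holds was counted on some computed cases of the class; for further cases it may hold less often.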